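Which bonds have to be made and broken in `C/[CH:7]=[CH:1]/[CH2:6][CH2:5]/[CH:2]=[CH:4]/c1cccnc1>>C[C@@H:7]([CH:1]=[CH2:6])[C@H:4](c1cccnc1)[CH:2]=[CH2:5]`? You have to make C7-C4 and break C6-C5. The step drawn here, read from left to right, is a Cope rearrangement.

Now read the reactant with me. What is it? It is an open chain in which six carbons carry the reaction: C7, C1, C6, C5, C2 and C4, in that sequence. C7-C1 is a double bond at one end of the six, C2-C4 is a double bond at the other, and both are drawn trans. Between them stand two methylene groups, C6 and C5, joined by a single bond. What sits at the ends? C7 carries a methyl group and one hydrogen. C4 carries one hydrogen and a pyridine ring, attached through a ring carbon that is separated from the ring nitrogen by one further carbon. None of the bonds of that pyridine ring changes.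

What happens to the double bonds? C7-C1 drops to a single bond, and so does C2-C4. C1-C6 rises to a double bond, and so does C5-C2. At the saddle point the reacting atoms form a ring of six atoms, and its shape is a boat.

And what do you hold in the product? The new bond C7-C4 links two stereocentres, with configurations as drawn. C7 now bears the methyl group, one hydrogen and a vinyl group made of C1 and C6. C4 bears the pyridine ring, one hydrogen and a vinyl group made of C2 and C5.

Gas phase, electronic energies, barriers from the reactant at its lowest located minimum; the geometries come from B3LYP-D3(BJ)/def2-SVP. This step's barrier is 39.7 kcal/mol at B3LYP-D3(BJ)/def2-SVP and 38.7 kcal/mol at B3LYP-D3(BJ)/def2-TZVP: it moves by -1.0 kcal/mol. For that change the class's median is -0.3 kcal/mol over 506 steps computed alike; eight of ten lie between -1.0 kcal/mol and +0.7 kcal/mol; this step lies at the lower edge of that span. A small median move, -0.3 kcal/mol: on a next step of this class computed alike allow for 1.0 kcal/mol around the barrier at B3LYP-D3(BJ)/def2-SVP with the median added: so near the sum came to the barrier at B3LYP-D3(BJ)/def2-TZVP in eight of ten or more of these steps. This step's own sum, 39.4 kcal/mol, misses its barrier at B3LYP-D3(BJ)/def2-TZVP by 0.7 kcal/mol: within the allowance. With the geometries unchanged, a better level, ωB97M-V/def2-TZVP, gives this step a barrier of 47.7 kcal/mol.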